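In `C#[C:1][CH2:4][OH:5]` the methylene carbon C4 sits between the triple bond and a hydroxyl group: it is bonded to the alkyne carbon C1 on one side and to O5, which carries H5, on the other. In `CN(C)[C:9](O)=[O:2]` the carbon C9 carries a dimethylamino group, a hydroxyl group and the doubly bonded O2. On the product side stand `[CH2:4]=[O:5]` and `C#[C:1][C:9](O)([OH:2])N(C)C`. The alcohol has been split between C1 and C4: its alkyne end now sits on C9, and what remains of it is formaldehyde. H5 has moved from O5 to O2. Two bonds form, C1-C9 and H5-O2. Two break, C4-C1 and O5-H5. In the same step C4-O5 rises to a double bond and C9-O2 drops to a single bond.

At the saddle point the reacting atoms form a ring of six atoms, running through C1, C4, O5, H5, O2 and C9. This saddle point and the minima on both sides were optimised at B3LYP-D3(BJ)/def2-SVP; every other level here is a single point on those geometries. Anyone planning this reaction has plain questions. How high is the barrier? What does the reaction energy come to? How far does each number differ from level to level?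

Energies are given in electronic energy at B3LYP-D3(BJ)/def2-SVP in the gas phase, unless something else is named, and a barrier is counted from the separated molecules. For this shuffle the calculation finds a barrier in electronic energy above the separated molecules at B3LYP-D3(BJ)/def2-SVP in the gas phase that comes to 52.5 kcal/mol. The step as a whole carries a 34.7 kcal/mol reaction energy in electronic energy between the separate, relaxed molecules of the two sides at B3LYP-D3(BJ)/def2-SVP in the gas phase.

Now the geometries stay as they are and only the energy is worked out anew. Next comes B3LYP/def2-SVP, with the same basis set. This single point yields a barrier in electronic energy above the separated molecules at B3LYP/def2-SVP//B3LYP-D3(BJ)/def2-SVP in the gas phase that comes to 60.5 kcal/mol. For the whole step it gives a 37.3 kcal/mol reaction energy in electronic energy between the separate, relaxed molecules of the two sides at B3LYP/def2-SVP//B3LYP-D3(BJ)/def2-SVP in the gas phase. Set against B3LYP-D3(BJ)/def2-SVP, B3LYP/def2-SVP//B3LYP-D3(BJ)/def2-SVP raises the barrier, counted from the separated molecules, by 8.0 kcal/mol, both in electronic energy in the gas phase.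

One level remains, and it differs in method and in basis set. On the same structures the calculation arrives at a barrier in electronic energy above the separated molecules at ωB97M-V/def2-TZVP//B3LYP-D3(BJ)/def2-SVP in the gas phase that comes to 59.5 kcal/mol. The step as a whole then carries a 33.1 kcal/mol reaction energy in electronic energy between the separate, relaxed molecules of the two sides at ωB97M-V/def2-TZVP//B3LYP-D3(BJ)/def2-SVP in the gas phase. Set against B3LYP-D3(BJ)/def2-SVP, ωB97M-V/def2-TZVP//B3LYP-D3(BJ)/def2-SVP raises the barrier, counted from the separated molecules, by 7.0 kcal/mol, both in electronic energy in the gas phase.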